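`CC(C)/[CH:1]=[S+:6]/[O-:2].CN(C)C(=O)[CH:7]=[CH2:8]`

Two bonds to make, C1-C8 and O2-C7, and none to break outright: `CC(C)/[CH:1]=[S+:6]/[O-:2].CN(C)C(=O)[CH:7]=[CH2:8]>>CC(C)[C@@H:1]1[S:6][O:2][C@H:7](C(=O)N(C)C)[CH2:8]1`. The step drawn here, read from left to right, is a 1,3-dipolar cycloaddition of a sulfine (a thiocarbonyl oxide) to an alkene.

Start with the sulfine `CC(C)/[CH:1]=[S+:6]/[O-:2]`. Its C1 carries one hydrogen and an isopropyl group, and a double bond joins C1 to S6. S6 carries the formal plus charge and has a single bond to O2, which carries the formal minus charge. Sulfur is the middle atom of the chain C1, S6, O2, and the two ends of that chain, C1 and O2, are the atoms that take on new partners. The alkene `[CH2:8]=[CH:7]C(=O)N(C)C` is an acrylamide with two methyl groups on its nitrogen. C7 carries one hydrogen and the dimethylamide group, attached through the carbonyl carbon; C8 is the methylene end, with two hydrogens. The pairing as drawn links C1 to the methylene end C8, and O2 to C7, the carbon that bears the amide. C1-S6 drops to a single bond, and C8-C7 drops to a single bond. At the saddle point the reacting atoms form a ring of five atoms, and the shape is endo, with the amide carbonyl group s-cis to the reacting C8-C7 double bond. The product is a neutral ring of five atoms, running C1, S6, O2, C7, C8, with the formal charges gone. Its new bonds give C1 a carbon neighbour beside its isopropyl group and give C7 an oxygen beside its dimethylamide group, and both carbons are drawn as stereocentres.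

The geometries come from B3LYP-D3(BJ)/def2-SVP; the barriers, electronic energies in the gas phase, count from the complex of the two partners. From the separated molecules this step's barrier at B3LYP-D3(BJ)/def2-SVP reads 0.3 kcal/mol; they first bind to a complex 11.5 kcal/mol below them, and from that complex the barriers here are counted. The depth of the complex is no sharp number here: in a double-zeta basis close partners borrow each other's basis functions, and that lowers both the complex and the transition state by a few kcal/mol against the separated molecules. Between B3LYP-D3(BJ)/def2-SVP and ωB97M-V/def2-TZVP this step's barrier moves by +8.1 kcal/mol: from 11.8 kcal/mol to 19.9 kcal/mol. That move has a median of +8.0 kcal/mol in its class (450 steps computed alike) and runs from +7.0 kcal/mol to +8.9 kcal/mol in eight of ten: this step lies inside that span. The barrier at B3LYP-D3(BJ)/def2-SVP with the class's median added came within 1.0 kcal/mol of the barrier at ωB97M-V/def2-TZVP in eight of ten or more of these steps: allow for as much on a next step of the class. This step's own sum, 19.8 kcal/mol, misses its barrier at ωB97M-V/def2-TZVP by 0.1 kcal/mol: within the allowance; without the median added the miss is 8.1 kcal/mol; this step is one of the 450 steps counted.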